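How close does a forecast made from the structures alone come to the calculation for this step?

Let us begin with what the forecaster could see: the structures, the bonds that change, the level and the medium. It could see no number of the calculation. Here is the step as drawn: `C/[N+:3]([CH2-:4])=[CH:6]\[C:2](C)=O.N#CC[CH:1]=[CH2:5]>>C[N:3]1[CH2:4][C@H:1](CC#N)[CH2:5][C@@H:6]1[C:2](C)=O`.

As drawn, from left to right, this step is a 1,3-dipolar cycloaddition of an azomethine ylide to an alkene.

Partner A is `[CH2-:4]/[N+:3](C)=[CH:6]/[C:2](C)=O`, which bears C2, N3, C4 and C6, and partner B is `[CH2:5]=[CH:1]CC#N`, which bears C1 and C5. Partner A carries a methyl group on N3 and an acetyl group on C6, and C4 is a bare methylene end. In partner B, C5 is the terminal carbon of the double bond and C1 bears the cyanomethyl group. Two new bonds form, C6-C5 and C4-C1. The product is a five-membered ring holding one nitrogen.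

Now follow the forecaster's reasoning. The forecaster reasoned that the acetyl group on C6 would stabilise the ylide. It reasoned that the methylene beside the cyano group would insulate that group from the double bond. It expected no strong electronic match, and it expected the two forming bonds to have similar lengths. The forecaster expected C6-C5 to be somewhat shorter than C4-C1, with the terminal carbon C5 easier to reach than the substituted carbon C1. The forecaster reasoned that a stabilised ylide and an unactivated alkene would not make for a low barrier. It judged that the transition state would be central, with the forming bonds short of complete and the partners past mere touching.

Let us take the calculation one item at a time. Start with the bond to the terminal carbon: the calculation has C6-C5 measuring 2.42 Å at the transition state, and the forecast of 2.18 Å for C6-C5 was 0.24 Å too short. The bond to the substituted carbon comes next, with C4-C1 measuring 2.28 Å. The forecast of 2.28 Å for C4-C1 was exactly right, which counts as a hit. But the guess that C6-C5 would be shorter than C4-C1 at the transition state does not hold. For scale, the new ring has C6-C5 measuring 1.54 Å at the product end of the path and C4-C1 measuring 1.56 Å.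

The saddle point carries a single imaginary frequency of 356i cm-1. Within that motion, C6-C5 makes up 33% of the stretching of the two forming bonds in the imaginary mode, and C4-C1 makes up 67% of the stretching of the two forming bonds in the imaginary mode. The path runs in one stage.

Now for the height of the climb. Barriers are counted from the complex of the two partners; unless something else is named they are given in electronic energy, in the gas phase, at PBE0-D3(BJ)/def2-TZVP//B3LYP-D3(BJ)/def2-SVP. The barrier in electronic energy above the complex of the two partners in the gas phase, always with the saddle point and the minima on both sides as optimised at B3LYP-D3(BJ)/def2-SVP, comes to 7.0 kcal/mol at B3LYP-D3(BJ)/def2-SVP, 9.7 kcal/mol at B3LYP/6-31G(d), 5.0 kcal/mol at PBE0-D3(BJ)/def2-SVP, 10.3 kcal/mol at ωB97X-D/def2-TZVP and 6.3 kcal/mol at PBE0-D3(BJ)/def2-TZVP. The blind forecast of 21.0 kcal/mol for the barrier in electronic energy above the complex of the two partners at PBE0-D3(BJ)/def2-TZVP//B3LYP-D3(BJ)/def2-SVP in the gas phase was 14.7 kcal/mol too high. Over the whole step, the calculation arrives at a -48.7 kcal/mol reaction energy in electronic energy between the minima at the two ends of the path at PBE0-D3(BJ)/def2-TZVP//B3LYP-D3(BJ)/def2-SVP in the gas phase.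

That leaves the look of the saddle point, and for this we need bond orders and charges. The bond orders are of Wiberg's kind, in the IAO basis and the charges are IAO charges, at B3LYP-D3(BJ)/def2-SVP. Between the partners, partner A has given up 0.12 e of charge at the transition state, and partner B has taken up 0.12 e of charge at the transition state. The forming bonds show a C6-C5 bond order of 0.28 at the transition state and a C4-C1 bond order of 0.34. Inside the partners, the same structure has a C4-N3 bond order of 1.36 and a C5-C1 bond order of 1.58. On average the two forming bonds stand at 31% of their change in bond order. The blind forecast that the transition state would be central does not hold: this is an early transition state.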